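What does "the barrier" of the step `c1c(cc(C(F)(F)F)cc1)NC(C1CC[N:7](C/C=C/c2ccccc2)CC1)=O.[CH3:5][Br:8]>>O=C(Nc1cccc(C(F)(F)F)c1)[C@H]1CC[N@@+:7](C/C=C/c2ccccc2)([CH3:5])CC1.[Br-:8]` stand for, and how high is it? The bond N7-C5 forms and the bond C5-Br8 breaks. In the substrate N7 is a ring nitrogen with three carbon neighbours, two in the ring and one the methylene carbon of the chain that carries the alkene and the phenyl ring; in the product it has four carbon neighbours, C5 among them, and a formal positive charge. C5 is the methyl carbon of the bromomethane, and Br8 appears in the products as bromide with a formal negative charge. The amide group and the trifluoromethyl group keep their bonds. The change drawn is a substitution of halide by a tertiary amine.

Three questions stand open. How high does the saddle point lie in electronic energy? What becomes of that figure when free energy takes its place? And what changes when the zero moves from the separated molecules to the two partners taken as the pair that they form?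

For the figures, barriers count from the isolated molecules, as gas-phase electronic energy, save where noted. Both energies and geometries were produced by the neural network potential OrbMol v2. The saddle point of the step has a 21.3 kcal/mol barrier, in electronic energy, above the separated molecules. One initial conformer underlies the barrier.

Next comes the kind of energy. The treatment of low modes after Grimme gives each vibration an entropy between that of a harmonic oscillator and that of a free rotor, closer to the rotor the softer the vibration, while zero-point energy and enthalpy stay harmonic. Under that treatment the calculation gives the same saddle point a 34.2 kcal/mol barrier, in free energy (low modes after Grimme, 298 K, 1 atm), above the isolated molecules. Free energy in place of electronic energy raises the barrier from the isolated molecules by 12.9 kcal/mol.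

Then comes the zero of the count. The two partners can be taken as molecules apart or as the pair that they form, and each choice is a zero of its own. The pair gives a 24.2 kcal/mol barrier, in electronic energy, above the complex of both partners. The electronic barrier is 2.9 kcal/mol higher from the two partners' complex than from the isolated molecules. In free energy the same pair gives a 28.0 kcal/mol barrier, in free energy, above the complex of the two partners. The potential imitates ωB97M-V in def2-TZVPD.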